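In `[BH3-:6][NH3+:7].COC[C:9](C(C)C)=[O:3]>>[BH2:6][NH2:7].COC[C@@H:9](C(C)C)[OH:3]`, the carbonyl carbon C9 of the ketone carries an isopropyl group on one side and a methoxymethyl group on the other, and its double bond runs to O3. The ether oxygen stands one carbon away from C9, on the methylene of that group. The other molecule is ammonia borane, with boron B6 joined directly to nitrogen N7. As drawn, B6 bears three hydrogens and a formal negative charge, while N7 bears three hydrogens and a formal positive charge. One hydrogen from each of these atoms moves to the ketone. H6 goes from boron to the carbonyl carbon: B6-H6 breaks and H6-C9 forms. H7 goes from nitrogen to the carbonyl oxygen: H7-N7 breaks and H7-O3 forms. C9-O3 drops to a single bond. In the new secondary alcohol, C9 bears the former H6 and is drawn with one defined configuration, and O3 bears the former H7 as a hydroxyl group. In the other product, B6 and N7 each bear two hydrogens and carry no formal charge.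

A card (the numbers of one class's reactions, counted together) of this reaction's class rests on 41 reactions that we have computed ourselves; each is, as drawn, a transfer of two hydrogens from an amine borane to a carbonyl group; all of them pair ammonia borane with an aldehyde whose formyl group stands on a saturated carbon, or a ketone, or an amine borane with formaldehyde, an aldehyde whose formyl group stands on a saturated carbon, or a ketone; in all they have 8 to 11 non-hydrogen atoms. At ωB97M-V/def2-TZVP//B3LYP-D3(BJ)/def2-SVP in the gas phase, all energies are electronic; a barrier counts from the separated molecules. With 3.4 kcal/mol as their median, eight of ten of the card's barriers fall between 1.3 kcal/mol and 7.8 kcal/mol. Estimating each member by the median of all the others gives a mean absolute error of 2.3 kcal/mol, and 46% of the members come out within two kcal/mol. The other members' median gives this reaction 3.4 kcal/mol. Computed, this reaction's barrier comes to 4.3 kcal/mol. The range of eight in ten of the card's barriers has this one inside it. At 0.9 kcal/mol too low, the estimate's miss is smaller than the card's mean error of 2.3 kcal/mol. At the saddle point, eight of ten of the card's reactions show H7-O3 at 1.31 Å to 1.44 Å; estimate 1.39 Å, calculation 1.34 Å; eight of ten of the card's reactions show H6-C9 at 1.37 Å to 1.42 Å; estimate 1.40 Å, calculation 1.40 Å; eight of ten of the card's reactions show H7-N7 at 1.11 Å to 1.18 Å; estimate 1.13 Å, calculation 1.16 Å; eight of ten of the card's reactions show B6-H6 at 1.35 Å to 1.38 Å; estimate 1.36 Å, calculation 1.36 Å.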